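I start with what is drawn. One molecule is `Br[C:9]#[N+:4][O-:6]`: three atoms in a row, C9, N4 and O6. C9 carries a bromine. N4 bears a formal positive charge, O6 a formal negative one. The other molecule is `CO[C:3]1=[CH:5]C(=O)CCC1`, a six-membered carbon ring. C3 carries a methoxy group. C5 carries a hydrogen and sits next to the ketone carbon. C3 and C5 are joined by a double bond.

Now the product, `CO[C@@:3]12CCCC(=O)[C@@H:5]1[O:6][N:4]=[C:9]2Br`. C9 is bonded to C3. O6 is bonded to C5. So two bonds form: C9-C3 forms and O6-C5 forms. The triple bond C9-N4 drops to a double bond. C3-C5 drops to a single bond. The formal charges on N4 and O6 are gone. The bromine stays on C9, the methoxy group stays on C3, and the ketone stays beside C5.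

At the saddle point the reacting atoms C9, N4, O6, C5 and C3 form a ring of five atoms. I commit to that and move on.

The conventions come next: the level is B3LYP-D3(BJ)/def2-SVP in the gas phase and the energies are given in electronic energy, unless something else is named; a barrier is counted from the separated molecules. The saddle point and the minima on both sides were optimised there. Every other level is a single point on those geometries.

What is open? How much does the barrier differ when I go to each of the other levels? Which way does each shift go? How high is the barrier at each one?

Shifts come ahead of the barriers. I take the same-named pair one basis set after the other, then the remaining level. To begin, going from B3LYP-D3(BJ)/def2-SVP to M06-2X/6-31G(d)//B3LYP-D3(BJ)/def2-SVP, in electronic energy in the gas phase, raises the barrier, counted from the separated molecules, by 3.9 kcal/mol. Next, going from B3LYP-D3(BJ)/def2-SVP to M06-2X/def2-TZVP//B3LYP-D3(BJ)/def2-SVP, in electronic energy in the gas phase, raises the barrier, counted from the separated molecules, by 9.7 kcal/mol. Then, going from B3LYP-D3(BJ)/def2-SVP to ωB97X-D/def2-TZVP//B3LYP-D3(BJ)/def2-SVP, in electronic energy in the gas phase, raises the barrier, counted from the separated molecules, by 8.7 kcal/mol.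

Now the barriers themselves, in the same order. For this saddle point, the barrier in electronic energy above the separated molecules in the gas phase, always with the saddle point and the minima on both sides as optimised at B3LYP-D3(BJ)/def2-SVP, comes to 14.2 kcal/mol at B3LYP-D3(BJ)/def2-SVP, 18.1 kcal/mol at M06-2X/6-31G(d), 23.9 kcal/mol at M06-2X/def2-TZVP and 22.9 kcal/mol at ωB97X-D/def2-TZVP.

The reaction energies get their own turn. The geometry's own level yields a reaction energy in electronic energy between the separate, relaxed molecules of the two sides at B3LYP-D3(BJ)/def2-SVP in the gas phase that comes to -33.5 kcal/mol. The next single points yield a reaction energy in electronic energy between the separate, relaxed molecules of the two sides at M06-2X/6-31G(d)//B3LYP-D3(BJ)/def2-SVP in the gas phase that comes to -45.7 kcal/mol. After that I have a reaction energy in electronic energy between the separate, relaxed molecules of the two sides at M06-2X/def2-TZVP//B3LYP-D3(BJ)/def2-SVP in the gas phase that comes to -37.4 kcal/mol. The list closes with a reaction energy in electronic energy between the separate, relaxed molecules of the two sides at ωB97X-D/def2-TZVP//B3LYP-D3(BJ)/def2-SVP in the gas phase that comes to -35.4 kcal/mol.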